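Look at the board with me: `C/[N:5]=[N+:7](\C)[N-:8]C(=O)C(F)(F)F.CC(=O)O[CH:9]=[CH2:2]>>CC(=O)O[C@@H:9]1[N:5](C)[N:7](C)[N:8](C(=O)C(F)(F)F)[CH2:2]1`. The forecaster thought at first sight that the two new bonds should form out of step. The step drawn here, read from left to right, is a 1,3-dipolar cycloaddition of an azimine to an alkene. Partner A is `C/[N:5]=[N+:7](\C)[N-:8]C(=O)C(F)(F)F`, which bears N5, N7 and N8, and partner B is `[CH2:2]=[CH:9]OC(C)=O`, which bears C2 and C9.

Which nitrogen of partner A would you back? The forecaster reasoned that N8 should be the readier terminus despite its trifluoroacetyl group because the formal negative charge would sit there. And which carbon of partner B? The forecaster argued that the acetoxy oxygen should polarize the double bond. It expected the bare methylene end C2 to be the more accessible and, mistakenly, the more electrophilic carbon (that oxygen is a π donor, which makes C2 the nucleophilic end). C9 would then have to give up electron density to an oxygen-stabilized partial cation as the ring closes, so the forecaster expected N5-C9 to lag behind. The forecaster concluded that N8-C2 should be clearly shorter at the saddle point and that N5-C9 should stay stretched.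

How high should the climb be? The forecaster reasoned that the acyl group would stabilize the dipole and that the alkene would be only weakly activated. It thought that this stabilization must be paid for as the dipole bends. And what should the saddle point look like? The forecaster pictured one bond fairly advanced and the other still long. It concluded that the transition state would be central.

Now leave the forecast and open the calculation. Barriers are counted from the complex of the two partners; unless something else is named they are given in enthalpy, in the gas phase, at ωB97M-V/def2-TZVP//B3LYP-D3(BJ)/def2-SVP. On that footing the calculation gives a 26.1 kcal/mol barrier in enthalpy above the complex of the two partners at ωB97M-V/def2-TZVP//B3LYP-D3(BJ)/def2-SVP in the gas phase. The blind forecast of 20.0 kcal/mol for the barrier in enthalpy above the complex of the two partners at ωB97M-V/def2-TZVP//B3LYP-D3(BJ)/def2-SVP in the gas phase came out 6.1 kcal/mol too low. For the step as a whole it arrives at a reaction energy in enthalpy between the minima at the two ends of the path at ωB97M-V/def2-TZVP//B3LYP-D3(BJ)/def2-SVP in the gas phase that comes to -25.1 kcal/mol. The path has a single stage.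

Where do the two new bonds stand at the saddle point? The optimised structure has N5-C9 at 2.11 Å at the transition state. The forecast of 2.40 Å for N5-C9 came out 0.29 Å too long. Now the other new bond: in the calculation you find N8-C2 at 2.03 Å. The forecast of 2.10 Å for N8-C2 came out 0.07 Å too long, which counts as a hit. For scale, set beside these N5-C9 at 1.41 Å at the product end of the path and N8-C2 at 1.47 Å.

Two questions remain, and both need a definition: by bond order is meant the Wiberg bond order in the IAO basis, by charge the IAO charge, at B3LYP-D3(BJ)/def2-SVP. Which way does electron density run between the partners? Look at the frontier orbitals to begin with: the gap from the HOMO of partner B to the LUMO of partner A at B3LYP-D3(BJ)/def2-SVP, 4.2 eV, is smaller than the gap from the HOMO of partner A to the LUMO of partner B at B3LYP-D3(BJ)/def2-SVP, 6.7 eV. On the charges, partner A has taken up 0.08 e of charge at the transition state, and partner B has given up 0.08 e of charge at the transition state.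

And how far have the bonds come? The saddle point shows a bond order of 0.40 for N5-C9 at the transition state and a bond order of 0.42 for N8-C2. Among the old bonds the structure carries a bond order of 1.32 for N5-N7 and a bond order of 1.40 for C9-C2. N5-C9 has made 37% of its change in bond order, and N8-C2 has made 44% of its change in bond order. On average the two forming bonds stand at 40% of their change in bond order, with a synchronicity of 0.91 at the transition state. The blind forecast that the transition state would be central holds: the saddle point is central. The path computed for this step runs through the endo saddle point.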